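`[CH:5]#[N+:2][S-:3].CN(C)C(=O)[CH:7]=[C:9](C)C`

The bonds we have to make are C5-C7 and S3-C9, and the step on the board is `[CH:5]#[N+:2][S-:3].CN(C)C(=O)[CH:7]=[C:9](C)C>>CN(C)C(=O)[C@@H:7]1[CH:5]=[N:2][S:3][C:9]1(C)C`. Two bonds form and none breaks as drawn. C7-C9 drops to a single bond, and C5-N2, drawn as a triple bond on the left, stands as a double bond on the right. N2 carries the formal plus charge in the reactant and S3 the formal minus charge. C7 bears the dimethylamide group, C9 bears two methyl groups, and C5 carries one hydrogen. Closing both new bonds gives a five-membered ring of C7, C5, N2, S3 and C9.

The step drawn here, read from left to right, is a 1,3-dipolar cycloaddition of a nitrile sulfide to an alkene.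

Now, where do our structures come from? We optimise the saddle point and the minima on both sides at B3LYP-D3(BJ)/def2-SVP in gas phase, and every other level is a single point on those geometries. The saddle point has the s-cis shape: the oxygen of the carbonyl group on C7 stands on the same side of its bond to C7 as the double bond C7-C9.

Four questions stay open on the board. What does the dispersion term do to the barrier? What does a change of level do to it? How high is the barrier at each level? And where does the reaction energy stand at each level?

The level is B3LYP-D3(BJ)/def2-SVP in the gas phase and the energies are given in electronic energy, unless something else is named; a barrier is counted from the separated molecules.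

We begin with the one term of the energy. At B3LYP-D3(BJ)/def2-SVP, in electronic energy, the D3(BJ) dispersion term lowers the barrier, counted from the separated molecules, by 9.3 kcal/mol. Next we exchange the basis set alone. Going from B3LYP-D3(BJ)/def2-SVP to B3LYP-D3(BJ)/def2-TZVP//B3LYP-D3(BJ)/def2-SVP, in electronic energy in the gas phase, raises the barrier, counted from the separated molecules, by 3.0 kcal/mol. Then we keep that basis set and take another functional. Going from B3LYP-D3(BJ)/def2-SVP to M06-2X/def2-TZVP//B3LYP-D3(BJ)/def2-SVP, in electronic energy in the gas phase, raises the barrier, counted from the separated molecules, by 6.1 kcal/mol. The last level on our board differs in functional and basis set both. Going from B3LYP-D3(BJ)/def2-SVP to ωB97X-D/6-311+G(d,p)//B3LYP-D3(BJ)/def2-SVP, in electronic energy in the gas phase, raises the barrier, counted from the separated molecules, by 5.9 kcal/mol.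

Now the barriers themselves, in the same order of levels, with the geometry's own level at the head. Keeping the structures of the saddle point and of the minima on both sides as B3LYP-D3(BJ)/def2-SVP gave them, the barrier in electronic energy above the separated molecules in the gas phase is 5.4 kcal/mol at B3LYP-D3(BJ)/def2-SVP, 14.7 kcal/mol at B3LYP/def2-SVP, 8.4 kcal/mol at B3LYP-D3(BJ)/def2-TZVP, 11.6 kcal/mol at M06-2X/def2-TZVP and 11.3 kcal/mol at ωB97X-D/6-311+G(d,p).

That leaves the two ends of the step, the separated molecules and the ring `CN(C)C(=O)[C@@H]1C=NSC1(C)C`. At the head of this column we write a reaction energy in electronic energy between the separate, relaxed molecules of the two sides at B3LYP-D3(BJ)/def2-SVP in the gas phase that comes to -42.8 kcal/mol. Beside it goes a reaction energy in electronic energy between the separate, relaxed molecules of the two sides at B3LYP/def2-SVP//B3LYP-D3(BJ)/def2-SVP in the gas phase that comes to -31.4 kcal/mol. Then comes a reaction energy in electronic energy between the separate, relaxed molecules of the two sides at B3LYP-D3(BJ)/def2-TZVP//B3LYP-D3(BJ)/def2-SVP in the gas phase that comes to -39.3 kcal/mol. Next stands a reaction energy in electronic energy between the separate, relaxed molecules of the two sides at M06-2X/def2-TZVP//B3LYP-D3(BJ)/def2-SVP in the gas phase that comes to -44.3 kcal/mol. The column closes with a reaction energy in electronic energy between the separate, relaxed molecules of the two sides at ωB97X-D/6-311+G(d,p)//B3LYP-D3(BJ)/def2-SVP in the gas phase that comes to -47.0 kcal/mol.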